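`COC[C:7](=[CH2:8])[CH2:1][O:9][C:6](OC)=[S:3]`

The ring of atoms in which the bonds change has six members, S3, C6, O9, C1, C7 and C8, and the step as drawn is `COC[C:7](=[CH2:8])[CH2:1][O:9][C:6](OC)=[S:3]>>COC[C:7]([CH2:8][S:3][C:6](OC)=[O:9])=[CH2:1]`. The step drawn here, read from left to right, is a [3,3] rearrangement of an O-allylic thiono compound to the S-allylic thiolo compound, drawn as one step. My notes on the left side: the reactant is a thionocarbonate, with C6 as its thiocarbonyl carbon and S3 as the sulfur doubly bonded to it. O9 bridges C6 and C1, and C1 is the saturated methylene carbon of the allyl unit. C8 is that unit's alkene methylene end, doubly bonded to C7. On the right side, the product is a thiolocarbonate, with S3 now the bridge between C6 and C8, O9 the carbonyl oxygen on C6, and C1 the alkene methylene end of the allyl unit. The new sigma bond on the product side is S3-C8, joining sulfur to carbon. The sigma bond that is gone is O9-C1, which held oxygen to carbon. At the heteroatom end, C6-O9 rises to a double bond and S3-C6 drops to a single bond. In the allyl unit, C1-C7 rises to a double bond and C7-C8 drops to a single bond. Beyond the ring atoms, C6 carries a methoxy group and C7 a methoxymethyl group. In this class one molecule becomes another; both reaction energies are differences between the reactant and the product, each at its lowest located minimum, product side less reactant side; the geometries, the harmonic frequencies and the energies all come from one level, B3LYP-D3(BJ)/def2-SVP in the gas phase; free energies are for ideal gases at 298.15 K, each species at 1 atm. This step's reaction energy: -15.3 kcal/mol in electronic energy, -16.5 kcal/mol in free energy; the correction is -1.2 kcal/mol. The entropy term alone comes to -0.6 kcal/mol: as many molecules leave as entered, and what changes is mostly vibration; beside the entropy term stands -0.6 kcal/mol of zero-point energy and thermal enthalpy. For the 14,077 computed steps of whatever class in which one molecule becomes another, the largest with 26 non-hydrogen atoms, 0.0 kcal/mol is the median correction, and from -1.7 kcal/mol to +2.8 kcal/mol lie four in five; a step of an unknown class can go by its electronic reaction energy alone, give or take 2.8 kcal/mol. In this class by itself 344 steps are counted: a median correction of -1.0 kcal/mol, with four in five from -1.8 kcal/mol to -0.2 kcal/mol; the step told here stands inside that range. With the class known, take 1.0 kcal/mol off a further step's electronic reaction energy to get the one in free energy, with a margin of 0.8 kcal/mol, that range's farthest reach from its median; the two margins come from how far the corrections scatter; the error of the level itself is in neither. On this step the coarser rule adds nothing: -15.3 kcal/mol against -16.5 kcal/mol computed, 1.2 kcal/mol apart, inside the coarser rule's margin of 2.8 kcal/mol. With the class's median instead, -15.3 kcal/mol less 1.0 kcal/mol makes -16.3 kcal/mol, 0.2 kcal/mol away from the computed -16.5 kcal/mol, inside the class's margin of 0.8 kcal/mol; here the class's rule comes nearer.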